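Let us begin with what the forecaster has in front of it: the drawn structures, the bonds that change, the level and the medium. It has no barrier, no length and no charge from the calculation. On the board we write `C/[N:1]=[N+:3](\C)[N-:2]C(=O)C(F)(F)F.C[C:4]#[C:7]C(F)F>>C[N:1]1[N:3](C)[N:2](C(=O)C(F)(F)F)[C:4](C)=[C:7]1C(F)F`. As drawn, from left to right, this step is a 1,3-dipolar cycloaddition of an azimine to an alkyne. Partner A is `C/[N:1]=[N+:3](\C)[N-:2]C(=O)C(F)(F)F`, which bears N1, N2 and N3, and partner B is `C[C:4]#[C:7]C(F)F`, which bears C4 and C7.

We read the chain of nitrogens from one end. N1 bears a methyl group and is drawn doubly bonded to N3, which bears a second methyl group and the formal positive charge. N2 carries the formal negative charge and the trifluoroacetyl group. On the alkyne, C4 bears a methyl group and C7 a difluoromethyl group. Two bonds form, N1-C7 and N2-C4, and they close a five-membered ring. N1-N3 drops to a single bond. In the drawn product a double bond joins C4 and C7, and all three nitrogens carry a substituent.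

From these drawings the forecaster reasoned toward a barrier. It reasoned that an alkyne would have to bend out of linearity and would be a sluggish partner. It thought that the trifluoroacetyl group would pull electron density off partner A and that the difluoromethyl group would deplete partner B, so the pair should be weakly matched. Against that, partner A should be a high-energy dipole with a weak nitrogen-nitrogen pi system and a strong drive to form two new sigma bonds. The forecaster judged that these opposing pulls would settle the height of the barrier.

For the two new bonds the forecaster reasoned that N2 would be the poorer nucleophile, since the trifluoroacetyl group would delocalize its negative charge. It thought that the free terminus N1 would be the reactive end and, probably mistakenly, that C7 would be the electrophilic alkyne carbon, which in the usual picture is C4, the one farther from the difluoromethyl group. It concluded that N1-C7 would form ahead of N2-C4 and would be noticeably the shorter of the two at the transition state. The forecaster expected the alkyne to be only partly bent there, and it pictured a transition state that would lie central on the path.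

Now we open the calculation. Energies are given in free energy (low modes after Grimme, 1 atm) at ωB97M-V/def2-TZVP//B3LYP-D3(BJ)/def2-SVP in the gas phase, unless something else is named, and a barrier is counted from the complex of the two partners. In the calculation, keeping the structures of the saddle point and of the minima on both sides as B3LYP-D3(BJ)/def2-SVP gave them, the barrier in free energy (low modes after Grimme, 1 atm) above the complex of the two partners in the gas phase is 18.0 kcal/mol at B3LYP-D3(BJ)/def2-SVP, 19.7 kcal/mol at B3LYP-D3(BJ)/def2-TZVP, 19.7 kcal/mol at M06-2X/6-311+G(d,p), 18.7 kcal/mol at M06-2X/6-31G(d) and 20.3 kcal/mol at ωB97M-V/def2-TZVP. The blind forecast of 21.0 kcal/mol for the barrier in free energy (low modes after Grimme, 1 atm) above the complex of the two partners at ωB97M-V/def2-TZVP//B3LYP-D3(BJ)/def2-SVP in the gas phase came out 0.7 kcal/mol too high, which counts as a hit.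

What does a continuum medium do to this barrier? Going from the gas phase to the SMD (solvation model based on density) continuum model of acetonitrile at B3LYP-D3(BJ)/def2-SVP, in electronic energy, moves the barrier, counted from the complex of the two partners, by 0.8 kcal/mol, which counts as about the same. The path runs in one stage. The step as a whole comes to a -41.9 kcal/mol reaction energy in free energy (low modes after Grimme, 1 atm) between the minima at the two ends of the path at ωB97M-V/def2-TZVP//B3LYP-D3(BJ)/def2-SVP in the gas phase.

Now the geometry, starting at N1. The optimised structure has an N1-C7 distance of 2.13 Å at the transition state. The forecast of 2.15 Å for N1-C7 came out 0.02 Å too long, which counts as a hit. At N2 the calculation finds an N2-C4 distance of 2.18 Å. The forecast of 2.35 Å for N2-C4 came out 0.17 Å too long. N2-C4 at the transition state, 2.18 Å, is longer than N1-C7, 2.13 Å. The closed ring has an N1-C7 distance of 1.41 Å at the product end of the path and an N2-C4 distance of 1.45 Å.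

We turn from distances to the electrons. By bond order is meant the Wiberg bond order in the IAO basis, by charge the IAO charge, at B3LYP-D3(BJ)/def2-SVP. The two new bonds stand at a bond order of 0.35 for N1-C7 at the transition state and a bond order of 0.30 for N2-C4. The old framework shows a bond order of 1.35 for N1-N3, a bond order of 1.22 for N3-N2 and a bond order of 2.38 for C7-C4. Along the path N1-C7 and N2-C4 change together, and N1-C7 and N2-C4 are about equally far along at the transition state.

How far along the way is that? N1-C7 has covered 32% of the way to its product bond order at the transition state, and N2-C4 has covered 30% of the way to its product bond order. On average the two forming bonds stand at 31% of their change in bond order. The blind forecast that the transition state would be central does not hold: the transition state is early.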